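In the reaction `O=[N+]([O-])/[CH:5]=[CH:2]\[CH:3]=[CH:8]/[CH:4]=[C:9]=O>>O=[N+]([O-])[C@@H:5]1[C:9](=O)[CH:4]=[CH:8][CH:3]=[CH:2]1`, how long is the new bond C9-C5 at the transition state, and how high is the barrier to reach it?

As drawn, from left to right, this step is a six-electron ring closure of a dienylketene to a cyclohexa-2,4-dienone.

The answer starts from the drawn chain. Six carbons run in a row: C5, which bears the nitro group and a hydrogen, then C2, C3, C8, C4 and C9, the central carbon of the ketene, which keeps its double bond to oxygen. C5 and C9 are the two ends of this chain, and joining them closes a ring. The drawn product has a six-membered ring. One bond forms, C9-C5, and no bond breaks. All the other changes lie along the chain: C2-C5, C8-C3 and C9-C4 each drop to a single bond, while C3-C2 and C4-C8 each rise to a double bond.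

Bond orders are Wiberg bond orders in the IAO basis and charges are IAO charges, at B3LYP-D3(BJ)/def2-SVP. How far has C9-C5 come at the transition state, where do the five chain bonds stand at that point, and what do the two ends of the new bond carry in charge?

The calculation locates the saddle point with a C9-C5 distance of 2.31 Å at the transition state, beside a C9-C5 distance of 1.54 Å at the product end of the path. The new bond shows a bond order of 0.26 for C9-C5 at the transition state, and C9-C5 stands at 26% of its change in bond order. Along the chain, the two bonds that end as double bonds show a bond order of 1.38 for C4-C8 and a bond order of 1.40 for C3-C2. The three that end as single bonds show a bond order of 1.39 for C9-C4, a bond order of 1.42 for C8-C3 and a bond order of 1.42 for C2-C5.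

The ketene end of the new bond carries a charge of 0.48 e on C9 at the reactant end of the path, beside a charge of 0.42 e on C9 at the transition state. The end with the nitro group carries a charge of -0.13 e on C5 at the reactant end of the path, beside a charge of -0.19 e on C5 at the transition state.

Where does this point lie between the two ends of the path? The transition state is early, and the path runs in one stage.

What remains is the cost of reaching this point and the place where the step ends. What follows is electronic energy at M06-2X/def2-TZVP on geometries from B3LYP-D3(BJ)/def2-SVP in the gas phase wherever nothing else is named, with each barrier counted from the minimum at the reactant end of the path. The climb comes out as a barrier in electronic energy above the minimum at the reactant end of the path at M06-2X/def2-TZVP//B3LYP-D3(BJ)/def2-SVP in the gas phase that comes to 15.1 kcal/mol. The step closes with a reaction energy in electronic energy between the minima at the two ends of the path at M06-2X/def2-TZVP//B3LYP-D3(BJ)/def2-SVP in the gas phase that comes to -23.1 kcal/mol.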